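Student: How high is the barrier when the isopropyl group of this alkoxyamine moves from oxygen to nitrogen, and what does the transition state look like?

Let us begin with what the forecaster had to work with. It saw the drawn structures, the list of bonds that change, the method and the medium. It saw no energy, no length and no charge from the calculation. The reactant is `C[N:6](CO)[O:4][CH:1](C)C`. In it the nitrogen N6 carries a methyl group, a hydroxymethyl group and the oxygen O4, and O4 in turn carries the isopropyl carbon C1. The product is `C[N+:6](CO)([O-:4])[CH:1](C)C`. There C1 is attached to N6, which now has four substituents and a formal positive charge, while O4 is bonded to nitrogen alone and has a formal negative charge. Two bonds are involved: C1-O4 breaks and C1-N6 forms. The nitrogen-oxygen bond is drawn on both sides of the arrow, so the carbon moves from one atom to its direct neighbour.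

From this picture the forecaster reasoned that the neutral reactant should lie well below a product with separated charges and no surroundings to help it. It concluded that a step with such a cost should have a late transition state. The forecaster pictured C1 bridging the two heteroatoms in a three-centre arrangement, and it expected both contacts to be stretched beyond ordinary single bonds. The contact to oxygen was expected to be the slightly longer of the two. The forecaster thought that a secondary carbon could carry some positive charge while bridging, and it reasoned that this would ease the barrier somewhat. It argued that the bridged arrangement and the cost of the product would still keep the barrier above those of ordinary rearrangements.

Now to the calculation, geometry first. The optimised saddle point carries a single imaginary frequency of 749i cm-1, and the path runs in one stage. For the forming bond, the structure has C1-N6 measuring 1.97 Å at the transition state, to be set beside C1-N6 measuring 1.52 Å at the product end of the path. On that distance, the blind forecast of 2.00 Å for C1-N6 at the transition state came out 0.03 Å too long, which counts as a hit. The breaking bond starts with C1-O4 measuring 1.43 Å at the reactant end of the path, and the saddle point shows C1-O4 measuring 2.00 Å at the transition state. The forecast of 2.05 Å for C1-O4 came out 0.05 Å too long, which counts as a hit.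

Lengths tell where the atoms are; the next question is how far the bonding itself has changed. A word on terms here: by bond order is meant the Wiberg bond order in the IAO basis, by charge the IAO charge, at B3LYP-D3(BJ)/def2-SVP. The bridging carbon keeps a bond order of 0.33 for C1-O4 at the transition state and has a bond order of 0.39 for C1-N6. Expressed as progress, C1-O4 stands at 68% of its change in bond order, while C1-N6 stands at 42% of its change in bond order. Over both bonds, the two forming and breaking bonds have made 55% of their change in bond order on average. As to where the saddle point lies along the change, the blind forecast that the transition state would be late does not hold: the transition state is central.

The charges can be followed atom by atom. The oxygen goes from -0.36 e on O4 at the reactant end of the path to -0.61 e on O4 at the transition state. The migrating carbon has 0.12 e on C1 at the reactant end of the path and 0.15 e on C1 at the transition state. The nitrogen has -0.12 e on N6 at the reactant end of the path and -0.02 e on N6 at the transition state.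

That leaves the energies, and your question about the height. The convention comes first: barriers are counted from the minimum at the reactant end of the path; unless something else is named they are given in electronic energy, in the gas phase, at ωB97M-V/def2-TZVP//B3LYP-D3(BJ)/def2-SVP. Between the two ends, the computed path has a reaction energy in electronic energy between the minima at the two ends of the path at ωB97M-V/def2-TZVP//B3LYP-D3(BJ)/def2-SVP in the gas phase that comes to 10.1 kcal/mol. The climb to the saddle point comes out as a 71.2 kcal/mol barrier in electronic energy above the minimum at the reactant end of the path at ωB97M-V/def2-TZVP//B3LYP-D3(BJ)/def2-SVP in the gas phase. Concerning that height, the blind forecast of 48.0 kcal/mol for the barrier in electronic energy above the minimum at the reactant end of the path at ωB97M-V/def2-TZVP//B3LYP-D3(BJ)/def2-SVP in the gas phase came out 23.2 kcal/mol too low.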